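`COC(=O)[C:4]1=[CH:7][C@@H:6]2C[C@](C)(CO)[C@H:5]1[O:2][C:3]2=O`

As drawn, a methyl ester sits on C4 and a quaternary carbon carrying a methyl and a hydroxymethyl group sits next to C5: `COC(=O)[C:4]1=[CH:7][C@@H:6]2C[C@](C)(CO)[C@H:5]1[O:2][C:3]2=O>>COC(=O)[C:4]1=[CH:5][C@@](C)(CO)C[CH:6]=[CH:7]1.O=[C:3]=[O:2]`. The step drawn here, read from left to right, is a retro-Diels-Alder loss of carbon dioxide from the bicyclic adduct of a 2-pyrone and an alkene.

The reactant is a bridged lactone. Its six-membered carbocycle runs through C4, C7, C6, a methylene carbon, the quaternary carbon and C5. A two-atom bridge of O2 and C3 spans C5 and C6, the two bridgeheads, and each of these carbons bears one hydrogen. C5 is bonded to the ring oxygen O2, and C6 to the carbonyl carbon C3. C3 holds a carbonyl oxygen as well as its single bond to O2. C4 is double-bonded to C7, which bears one hydrogen and links C4 to C6.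

Two bonds break in this step: C6-C3 and C5-O2. The bridge is lost as carbon dioxide, `O=[C:3]=[O:2]`, in which O2-C3 rises to a double bond. In the ring, C7-C4 drops to a single bond, while C4-C5 and C6-C7 each rise to a double bond. The carbocycle of `COC(=O)[C:4]1=[CH:5][C@@](C)(CO)C[CH:6]=[CH:7]1` is now a cyclohexadiene, and C5 and C6 are each a doubly bonded carbon with one hydrogen.

Measured from the reactant at its lowest located minimum, the two barriers share one level, B3LYP-D3(BJ)/def2-SVP in the gas phase, which also gave geometries and harmonic frequencies; in this class one molecule passes through the saddle point. The energy that vibrations keep at absolute zero, the zero-point energy, differs between starting point and saddle point: that difference is added to the electronic barrier. With zero-point energy the barrier of this step reads 30.6 kcal/mol, in electronic energy 33.0 kcal/mol: they differ by the correction, -2.4 kcal/mol. 413 steps counted for the class: a median correction of -2.6 kcal/mol, four in five between -2.7 kcal/mol and -2.4 kcal/mol; this step's correction lies at the upper end of that range. Take 2.6 kcal/mol off a further step's electronic barrier to estimate its barrier with zero-point energy; of the class's counted steps at least four in five lay within the margin, 0.2 kcal/mol. For this step the median correction gives 30.4 kcal/mol, the computed barrier 30.6 kcal/mol: a gap of 0.2 kcal/mol, inside the margin.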